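Look at what flanks the labelled atoms in `[CH2:5]=[CH:8]COc1c(cc(Cl)c(Cl)[c:2]1)[C@]1(c2ccc(C(F)(F)F)cc2NC1=O)O>>c1c(Cl)c(Cl)[c:2]2c(c1[C@]1(O)C(=O)Nc3c1ccc(c3)C(F)(F)F)OC[C@H:8]2[CH2:5]`. C2 is a carbon of the dichlorinated benzene ring, with an open valence and no hydrogen. One of its neighbours bears a chlorine, and the other bears the ether oxygen. That oxygen carries the allyl group: a methylene, then C8, which is double-bonded to the terminal methylene C5. On its other side, the carbon bearing the ether oxygen is joined to the ring carbon that carries the hydroxyl-bearing stereocentre of the trifluoromethyl-substituted bicyclic amide.

In kind, the step is a closure of a five-membered ring by an aryl radical at an allyl group.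

Between the drawn structures, C8-C2 forms, and in the same step C5-C8 falls to a single bond. In the product, the open valence sits on the methylene C5.

Open questions for later me: how far apart are C8 and C2 in the transition structure? How much has C5-C8 stretched there? How high does the barrier lie, and where does the step come out?

The allyl group in the reactant has C5-C8 measuring 1.32 Å at the reactant end of the path. For the forming bond and the double bond, the computation finds C8-C2 at 2.35 Å at the saddle point and C5-C8 at 1.34 Å at the transition state. The closed ring has C8-C2 measuring 1.52 Å at the path's end, along with C5-C8 of length 1.48 Å at the path's end.

Now the energies: counting starts at the starting minimum, with gas-phase free energy (1 atm, 298 K, Grimme's treatment of low modes). The source of the energies and structures is OrbMol v2, which is a neural network potential. The ring closure has a barrier of 2.3 kcal/mol. As for where it comes out, the calculation yields a reaction energy of -34.6 kcal/mol between the minima at either end. The path began from a single initial conformer. The potential was built to copy ωB97M-V/def2-TZVPD.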